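`CC(C)O[c:9]1[n:8][n:3][cH:6][n:11][n:2]1.CO[C:7]#[CH:10]`

The isopropoxy group sits on C9, between the ring nitrogens N8 and N2, and a hydrogen sits on C6, between N3 and N11; on the other partner the methoxy group sits on C7 and a hydrogen on C10: `CC(C)O[c:9]1[n:8][n:3][cH:6][n:11][n:2]1.CO[C:7]#[CH:10]>>CO[C:7]1=[CH:10][C@H:6]2[N:3]=[N:8][C@:9]1(OC(C)C)[N:2]=[N:11]2`.

The step drawn here, read from left to right, is a Diels-Alder reaction of an azine with an alkyne.

As drawn, two bonds form, C9-C7 and C6-C10, and none breaks. C7-C10 is a triple bond in the alkyne and a double bond in the product. N8-N3 and N2-N11 rise to double bonds.

What should these groups do to the climb? The forecaster reasoned that the isopropoxy group would partly offset the electron deficiency of the ring and raise the barrier. It reasoned that the methoxy group should lower it. The forecaster concluded that the barrier would come from a balance of the two.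

And the energy of the adduct? The forecaster reasoned that the ring would give up its stabilisation and that two strong sigma bonds would form. It expected the triple bond to become a double bond, to favourable effect. The new bicyclic skeleton and the two nitrogen-nitrogen double bonds were expected to trim that gain back.

How high is the climb? Energies are given in electronic energy at ωB97M-V/def2-TZVP//B3LYP-D3(BJ)/def2-SVP in the gas phase and a barrier is counted from the separated molecules, unless something else is named. The calculation finds a 17.6 kcal/mol barrier in electronic energy above the separated molecules at ωB97M-V/def2-TZVP//B3LYP-D3(BJ)/def2-SVP in the gas phase. The blind forecast of 17.0 kcal/mol for the barrier in electronic energy above the separated molecules at ωB97M-V/def2-TZVP//B3LYP-D3(BJ)/def2-SVP in the gas phase lies 0.6 kcal/mol under the calculated value and counts as a hit.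

What happens to that number as the kind of energy changes? Zero-point energy brings an 18.8 kcal/mol barrier in electronic energy with zero-point energy above the separated molecules at ωB97M-V/def2-TZVP//B3LYP-D3(BJ)/def2-SVP in the gas phase. At B3LYP-D3(BJ)/def2-SVP in the gas phase, electronic energy with zero-point energy in place of electronic energy raises the barrier, counted from the separated molecules, by 1.2 kcal/mol.

The next quantity is the heat taken up on the way to the saddle point at constant pressure, with thermal motion and pressure-volume work counted in. Enthalpy stands at an 18.1 kcal/mol barrier in enthalpy above the separated molecules at ωB97M-V/def2-TZVP//B3LYP-D3(BJ)/def2-SVP in the gas phase. At B3LYP-D3(BJ)/def2-SVP in the gas phase, enthalpy in place of electronic energy moves the barrier, counted from the separated molecules, by 0.5 kcal/mol: the two values count as about the same.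

Free energy comes in with a 32.4 kcal/mol barrier in free energy (harmonic, 1 atm) above the separated molecules at ωB97M-V/def2-TZVP//B3LYP-D3(BJ)/def2-SVP in the gas phase. At B3LYP-D3(BJ)/def2-SVP in the gas phase, free energy (harmonic, 1 atm) in place of electronic energy raises the barrier, counted from the separated molecules, by 14.8 kcal/mol. Treating the low modes after Grimme gives a 32.6 kcal/mol barrier in free energy (low modes after Grimme, 1 atm) above the separated molecules at ωB97M-V/def2-TZVP//B3LYP-D3(BJ)/def2-SVP in the gas phase.

The standard state is the last thing to vary. Harmonic free energy now stands at a 30.5 kcal/mol barrier in free energy (harmonic, 1 M) above the separated molecules at ωB97M-V/def2-TZVP//B3LYP-D3(BJ)/def2-SVP in the gas phase. The low-mode treatment at that standard state gives a 30.7 kcal/mol barrier in free energy (low modes after Grimme, 1 M) above the separated molecules at ωB97M-V/def2-TZVP//B3LYP-D3(BJ)/def2-SVP in the gas phase.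

Where does the step lead? The path ends with a reaction energy of -30.7 kcal/mol in electronic energy between the minima at the two ends of the path at ωB97M-V/def2-TZVP//B3LYP-D3(BJ)/def2-SVP in the gas phase. Its ends also show a reaction energy of -27.0 kcal/mol in electronic energy between the minima at the two ends of the path at B3LYP-D3(BJ)/def2-SVP in the gas phase. The step closes with a reaction energy of -42.4 kcal/mol in electronic energy between the separate, relaxed molecules of the two sides at ωB97M-V/def2-TZVP//B3LYP-D3(BJ)/def2-SVP in the gas phase. The blind forecast of -35.0 kcal/mol for the reaction energy in electronic energy between the separate, relaxed molecules of the two sides at ωB97M-V/def2-TZVP//B3LYP-D3(BJ)/def2-SVP in the gas phase lies 7.4 kcal/mol over the calculated value.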